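Question: for the addition of `[CH2:4]=[CH:6]C(=O)C(F)(F)F` to `Br[c:3]1[cH:1][cH:7]o[cH:5]1`, how does the computed barrier differ among the three levels applied to it?

At the saddle point the reacting atoms C7, C1, C3, C5, C4 and C6 form a ring of six, in an endo arrangement, with the enone's carbonyl group s-cis to the C6-C4 double bond. The labelled reaction is `Br[c:3]1[cH:1][cH:7]o[cH:5]1.O=C(C(F)(F)F)[CH:6]=[CH2:4]>>O=C(C(F)(F)F)[C@H:6]1[C@@H:7]2O[C@@H:5]([C:3](Br)=[CH:1]2)[CH2:4]1`. In the furan `Br[c:3]1[cH:1][cH:7]o[cH:5]1`, C7 and C5 are the two carbons next to the ring oxygen, and C3 bears the bromine. In the enone `O=C(C(F)(F)F)[CH:6]=[CH2:4]`, C4 is the methylene end and C6 carries the trifluoroacetyl group. Two bonds form: C7-C6 closes on one side of the oxygen and C5-C4 closes on the other. C6-C4 drops to a single bond. Within the furan, C7-C1 drops to a single bond and C3-C5 drops to a single bond, while C1-C3 rises to a double bond. The product `O=C([C@@H:6]1[CH2:4][C@H:5]2O[C@@H:7]1[CH:1]=[C:3]2Br)C(F)(F)F` keeps the oxygen as a bridge between C7 and C5, with the bromine on the remaining double bond.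

The saddle point and the minima on both sides were optimised at B3LYP-D3(BJ)/def2-SVP in the gas phase; the other two levels are single points on those geometries. As for the convention, unless something else is named, an energy here is an electronic energy at B3LYP-D3(BJ)/def2-SVP in the gas phase, and a barrier is counted from the separated molecules.

What does going to each of the other levels do to the barrier, and which way? Taking the levels one by one, set against B3LYP-D3(BJ)/def2-SVP, PBE0-D3(BJ)/def2-SVP//B3LYP-D3(BJ)/def2-SVP lowers the barrier, counted from the separated molecules, by 2.6 kcal/mol, both in electronic energy in the gas phase. For the third level, set against B3LYP-D3(BJ)/def2-SVP, ωB97X-D/def2-SVP//B3LYP-D3(BJ)/def2-SVP raises the barrier, counted from the separated molecules, by 3.9 kcal/mol, both in electronic energy in the gas phase.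

How high, then, is the barrier itself at each level? In the same order of levels, on the geometries optimised at B3LYP-D3(BJ)/def2-SVP, the saddle point's and those of the minima on both sides, the barrier in electronic energy above the separated molecules in the gas phase comes to 5.8 kcal/mol at B3LYP-D3(BJ)/def2-SVP, 3.2 kcal/mol at PBE0-D3(BJ)/def2-SVP and 9.7 kcal/mol at ωB97X-D/def2-SVP.

What of the energy of the whole step? The geometry's own level yields a reaction energy of -13.6 kcal/mol in electronic energy between the separate, relaxed molecules of the two sides at B3LYP-D3(BJ)/def2-SVP in the gas phase. Next comes a reaction energy of -22.6 kcal/mol in electronic energy between the separate, relaxed molecules of the two sides at PBE0-D3(BJ)/def2-SVP//B3LYP-D3(BJ)/def2-SVP in the gas phase. The calculation closes with a reaction energy of -18.9 kcal/mol in electronic energy between the separate, relaxed molecules of the two sides at ωB97X-D/def2-SVP//B3LYP-D3(BJ)/def2-SVP in the gas phase.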